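The task is to follow the step `N#CC/[CH:7]=[CH:6]/[CH2:2][SiH3:4]>>N#CC[C@H:7]([CH:6]=[CH2:2])[SiH3:4]` along its path, to place its transition state and to give its barrier.

In the reactant `N#CC/[CH:7]=[CH:6]/[CH2:2][SiH3:4]`, Si4 carries three hydrogens and sits on the methylene carbon C2. C2 is joined to C6, and C6 is joined by a double bond to C7. C6 carries one hydrogen and no other group. C7 carries one hydrogen and a cyanomethyl group, a methylene carbon that links it to the cyano group. In the product `[CH2:2]=[CH:6][C@H:7]([SiH3:4])CC#N`, Si4 sits on C7, so C7 bears four different groups: the silyl group, a hydrogen, the cyanomethyl group and a vinyl group made up of C6 and C2. C2 is now a terminal methylene with no silicon on it.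

As drawn, from left to right, this step is a 1,3-silyl shift of an allylsilane.

The bond Si4-C7 forms and Si4-C2 breaks. The bond C2-C6 rises to a double bond and C6-C7 drops to a single bond. C6 keeps its links to C2 and C7 in both drawings, and the double bond moves from one side of it to the other. The hydrogen counts at C2, C6 and C7 are the same on both sides, so no hydrogen moves. The cyano group and its methylene carbon take part in none of the drawn bond changes. Si4 thus passes from one end of the three-carbon chain C2, C6, C7 to the other.

For all that comes next, barriers are counted from the minimum at the reactant end of the path; unless something else is named they are given in electronic energy, in the gas phase, at B3LYP-D3(BJ)/def2-SVP. Further, by bond order is meant the Wiberg bond order in the IAO basis, by charge the IAO charge.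

At Si4, with C2 and C7 in view, the calculation finds that 2% into the stretch of the path in which the bonds change, the electronic energy at B3LYP-D3(BJ)/def2-SVP in the gas phase stands at 22.3 kcal/mol above the minimum at the reactant end of the path; Si4-C7 is 2.73 Å long (bond order 0.05), Si4-C2 is 1.94 Å long (0.83).

Where does the transition state lie? The transition state comes at 51% of the stretch of the path in which the bonds change.

How long are Si4-C7 and Si4-C2 in the middle of the stretch? 50% into the stretch of the path in which the bonds change, the electronic energy at B3LYP-D3(BJ)/def2-SVP in the gas phase stands at 50.7 kcal/mol above the minimum at the reactant end of the path; Si4-C7 is 2.32 Å long (bond order 0.25), Si4-C2 is 2.32 Å long (0.28).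

How far have these two bonds changed in bond order at the transition state? The two forming and breaking bonds have made 50% of their change in bond order at the transition state, on average: by that measure (under 40% early, over 60% late) it is central; where it lies on the way, in per cent of the stretch, is another measure.

How high is the barrier? This step has a barrier in electronic energy above the minimum at the reactant end of the path at B3LYP-D3(BJ)/def2-SVP in the gas phase that comes to 50.8 kcal/mol. Beside it stands a barrier in electronic energy above the minimum at the reactant end of the path at ωB97M-V/def2-TZVP//B3LYP-D3(BJ)/def2-SVP in the gas phase that comes to 48.8 kcal/mol.

The path runs in one stage.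

Once more with Si4, C7 and C2 in view, 99% into the stretch of the path in which the bonds change, the electronic energy at B3LYP-D3(BJ)/def2-SVP in the gas phase stands at 20.4 kcal/mol above the minimum at the reactant end of the path; Si4-C7 is 1.97 Å long (bond order 0.81), Si4-C2 is 2.79 Å long (0.05).

At 99% of that stretch the path is not yet at its end: the energy there lies 17.3 kcal/mol above the minimum at the product end of the path. The calculation gives a reaction energy of 3.1 kcal/mol in electronic energy between the minima at the two ends of the path at B3LYP-D3(BJ)/def2-SVP in the gas phase.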